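`[CH:2]#[N+:3][S-:6].C[C:1](C)=[CH:9]c1ccco1`

How does putting a difluoromethyl group on C2 in place of hydrogen change this ring-forming reaction?

Let us start with what stays the same. Both reactions use the same alkene, `C[C:1](C)=[CH:9]c1ccco1`, with a furan ring on C9 and two methyl groups on C1. Both also use a partner with the chain C2, N3, S6: C2 is bonded to N3, and N3 to S6. In both, S6 carries a formal negative charge and N3 a formal positive one.

The hydrogen member runs like this: `[CH:2]#[N+:3][S-:6].C[C:1](C)=[CH:9]c1ccco1>>C[C:1]1(C)[CH:2]=[N:3][S:6][C@H:9]1c1ccco1`. C2-C1 forms, S6-C9 forms, C2-N3 drops from a triple to a double bond, and C1-C9 drops to a single bond. The product of this member, `CC1(C)C=NS[C@H]1c1ccco1`, carries a five-membered ring.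

Only one thing differs, the group on C2. The hydrogen member starts from `C#[N+][S-]`, and the difluoromethyl member starts from `FC(F)C#[N+][S-]`. The new group stands directly on an atom that gains a bond in this step.

That leaves some open questions. What does the group do to the barrier? What does it do to the bond forming at C2? And what of S6-C9, the bond forming at sulfur?

For the energies, one convention applies: the level is ωB97M-V/def2-TZVP//B3LYP-D3(BJ)/def2-SVP in the gas phase and the energies are given in electronic energy, unless something else is named; a barrier is counted from the separated molecules. Going by the calculation, from the hydrogen member to the difluoromethyl member the barrier in electronic energy above the separated molecules at ωB97M-V/def2-TZVP//B3LYP-D3(BJ)/def2-SVP in the gas phase goes down by 2.9 kcal/mol, from 12.3 kcal/mol to 9.4 kcal/mol.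

Now the transition states, with a word on terms: bond orders are Wiberg bond orders in the IAO basis, at B3LYP-D3(BJ)/def2-SVP. The difluoromethyl group sits on C2. The bond to look at now is C2-C1. In the optimised structures, C2-C1 at the transition state of the hydrogen member, 2.14 Å, is shorter than that bond at the transition state of the difluoromethyl member, 2.21 Å.

Take the other new bond, S6-C9, which closes the ring at sulfur. How do the two new bonds stand against each other in the hydrogen member? At the transition state of the hydrogen member, S6-C9 is less advanced than C2-C1. Setting the two members side by side, the two members are about the same in the S6-C9 distance, the mean share of their change in bond order that the two forming bonds have made and the synchronicity, all at the transition state. As for the place on the path, the transition state is early in both members.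

Where does the step end? At the far side of the path, the reaction energy in electronic energy between the separate, relaxed molecules of the two sides at ωB97M-V/def2-TZVP//B3LYP-D3(BJ)/def2-SVP in the gas phase for the difluoromethyl member, -57.8 kcal/mol, is lower than that for the hydrogen member, -50.1 kcal/mol. The calculation also holds a second pair of barriers: the barrier in electronic energy above the separated molecules at B3LYP-D3(BJ)/def2-SVP in the gas phase for the difluoromethyl member, 1.4 kcal/mol, is lower than that for the hydrogen member, 5.9 kcal/mol.

Does the barrier go along with the C2-C1 distance at the transition state here?

In this pair the lower barrier in electronic energy above the separated molecules at ωB97M-V/def2-TZVP//B3LYP-D3(BJ)/def2-SVP in the gas phase goes with the longer C2-C1 distance at the transition state.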